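Let us put the step on the board: `CC[N+:9](=[CH2:7])[O-:8].C/[CH:3]=[CH:4]/C>>CC[N:9]1[CH2:7][C@@H:3](C)[C@H:4](C)[O:8]1`. We start with what sits on the reacting atoms. N9 carries an ethyl group and the formal positive charge, O8 carries the formal negative charge, and C7 is a methylene end. On the other partner, C3 and C4 each bear one methyl group and one hydrogen. The step drawn here, read from left to right, is a 1,3-dipolar cycloaddition of a nitrone to an alkene.

Reading across the arrow, C7-C3 forms and O8-C4 forms. C7-N9 drops to a single bond, and C3-C4 drops to a single bond. The product as drawn holds a five-membered ring of N9, C7, C3, C4 and O8. In the calculation, the reacting atoms form a ring of five atoms at the saddle point.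

We work with one set of geometries: the saddle point and the minima on both sides are optimised at B3LYP-D3(BJ)/def2-SVP, and every other level is a single point on those structures. How high is the barrier on them, and how far does the number differ from one level to the next? Unless something else is named, barriers are counted from the separated molecules and given in electronic energy, in the gas phase, at B3LYP-D3(BJ)/def2-SVP.

Let us take the shifts level by level. With B3LYP-D3(BJ)/def2-SVP as the reference, M06-2X/6-31G(d)//B3LYP-D3(BJ)/def2-SVP gives a barrier, counted from the separated molecules, that is 1.9 kcal/mol higher, in electronic energy in the gas phase. Next on the board, with B3LYP-D3(BJ)/def2-SVP as the reference, M06-2X/def2-TZVP//B3LYP-D3(BJ)/def2-SVP gives a barrier, counted from the separated molecules, that is 6.4 kcal/mol higher, in electronic energy in the gas phase. And for the remaining level, with B3LYP-D3(BJ)/def2-SVP as the reference, ωB97X-D/def2-SVP//B3LYP-D3(BJ)/def2-SVP gives a barrier, counted from the separated molecules, that is 2.4 kcal/mol higher, in electronic energy in the gas phase.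

Now the barriers themselves, in that order of levels, with the geometry's own level in front. One set of structures, the saddle point and the minima on both sides as optimised at B3LYP-D3(BJ)/def2-SVP, gives a barrier in electronic energy above the separated molecules in the gas phase of 8.3 kcal/mol at B3LYP-D3(BJ)/def2-SVP, 10.2 kcal/mol at M06-2X/6-31G(d), 14.7 kcal/mol at M06-2X/def2-TZVP and 10.7 kcal/mol at ωB97X-D/def2-SVP.

What about the two ends of the path: where does the product side lie relative to the reactant side, level by level? We start from a reaction energy that comes to -31.3 kcal/mol in electronic energy between the separate, relaxed molecules of the two sides at B3LYP-D3(BJ)/def2-SVP in the gas phase. The first single point brings a reaction energy that comes to -41.3 kcal/mol in electronic energy between the separate, relaxed molecules of the two sides at M06-2X/6-31G(d)//B3LYP-D3(BJ)/def2-SVP in the gas phase. The next one gives a reaction energy that comes to -34.2 kcal/mol in electronic energy between the separate, relaxed molecules of the two sides at M06-2X/def2-TZVP//B3LYP-D3(BJ)/def2-SVP in the gas phase. And the board closes with a reaction energy that comes to -37.9 kcal/mol in electronic energy between the separate, relaxed molecules of the two sides at ωB97X-D/def2-SVP//B3LYP-D3(BJ)/def2-SVP in the gas phase.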